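Start with what hangs on the reacting atoms in this drawing: `C[C@@:5]1(c2ccncc2)[CH2:1][C:8](=O)[O:6]1>>C[C:5](c1ccncc1)=[O:6].O=[C:8]=[CH2:1]`. As drawn, from left to right, this step is a [2+2] cycloreversion of a beta-lactone to a ketene and a carbonyl compound.

The starting material is a cyclic ester whose ring has four atoms: C5, C1, C8 and O6. C5 carries a methyl group and a pyridine ring, attached through the ring carbon opposite the pyridine nitrogen, and its other two bonds run to C1 and O6 inside the lactone. C5 is also a stereocentre, with its configuration drawn. C1 is a plain methylene, with two hydrogens, and is bonded to C5 and C8. C8 is the lactone carbonyl carbon: it holds its oxygen outside the ring by a double bond and is joined to C1 and O6. O6 is the ester oxygen, bonded to C8 and C5 and to nothing else. The methyl group and the pyridine ring stay on C5 throughout, and the carbonyl oxygen stays on C8.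

Two bonds break, on opposite edges of the ring: C1-C5 and O6-C8. The other two ring bonds stay in place, and each rises to a double bond: C1-C8 and C5-O6. The ring is gone and two molecules come out of it. One is a methyl ketone: C5 now bears the methyl group, the pyridine ring and a double bond to O6, and it is no longer a stereocentre. The other is ketene, in which C8 has double bonds to both C1 and its oxygen, and C1 keeps its two hydrogens.

Gas phase, electronic energies, barriers from the reactant at its lowest located minimum; the geometries come from B3LYP-D3(BJ)/def2-SVP. At M06-2X/def2-TZVP this step's barrier is 54.1 kcal/mol, at ωB97M-V/def2-TZVP 55.3 kcal/mol: a move by +1.2 kcal/mol. The class's own record, 161 steps computed alike: a median move of +0.7 kcal/mol, eight of ten from +0.1 kcal/mol to +1.6 kcal/mol: this step lies inside that span. For a next step of this class computed alike: add the class's median to the barrier at M06-2X/def2-TZVP and allow for 0.9 kcal/mol: so near the sum came to the barrier at ωB97M-V/def2-TZVP in eight of ten or more of these steps. For this step the sum is 54.8 kcal/mol and the barrier at ωB97M-V/def2-TZVP 55.3 kcal/mol: 0.5 kcal/mol apart, within the allowance.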